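`C[CH:2]=[N+:9]=[N-:3].C/[CH:4]=[N:7]/C`

Bonds to make: C2-C4 and N3-N7, with none drawn as broken outright, in `C[CH:2]=[N+:9]=[N-:3].C/[CH:4]=[N:7]/C>>C[C@@H:2]1[N:9]=[N:3][N:7](C)[C@H:4]1C`. The step drawn here, read from left to right, is a 1,3-dipolar cycloaddition of a diazo compound to an imine. The diazo compound is a chain of three atoms: C2, then N9, then N3. C2 carries a methyl group and one hydrogen and is double-bonded to N9, which holds the formal plus charge; N9 is double-bonded to the terminal N3, which holds the formal minus charge. The imine is neutral: C4 carries a methyl group and one hydrogen, N7 carries a methyl group, and a double bond joins the two. C2-N9 drops to a single bond, and C4-N7 drops to a single bond. The product is a neutral five-membered ring of C2, N9, N3, N7 and C4, with C2-C4 and N3-N7 as its new bonds. C2 and C4 are now stereocentres, each with its methyl group and one hydrogen, and N7 now bears three single bonds. B3LYP-D3(BJ)/def2-SVP for energies, geometries and harmonic frequencies alike, ideal gases at 298.15 K and 1 atm each; in this class two molecules meet at the saddle point, and barriers count from the separated molecules. A free energy of activation holds more than the electronic barrier: the changes in zero-point energy and thermal enthalpy, and the entropy change times minus the temperature. For this step the calculation gives 15.8 kcal/mol in electronic energy and 30.4 kcal/mol in free energy: its correction is +14.6 kcal/mol. Taken alone the entropy term amounts to +13.8 kcal/mol; joining two freely moving molecules into one unit at the saddle point trades translation and rotation for vibration. 67 steps of the class are counted: their median correction is +14.7 kcal/mol, and four of five run from +13.8 kcal/mol to +15.9 kcal/mol; this step's correction lies inside that range. With only the electronic barrier of a further step in hand: add 14.7 kcal/mol, keep 1.2 kcal/mol as margin; at least four of five counted steps lay inside. For this step the sum is 30.5 kcal/mol, the computed barrier 30.4 kcal/mol: a gap of 0.1 kcal/mol, inside the margin.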